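The problem: `C/[CH:5]=[C:3](/N)[O:7][C:1](N)=O>>C[CH:5]([C:3](N)=[O:7])[C:1](N)=O` is a single step in which a carbamoyl group changes its place of attachment within one molecule. How high is the barrier, and where does the transition state stand between the two sides? On the convention: energies are given in electronic energy at B3LYP-D3/TZVP in the gas phase, unless something else is named, and a barrier is counted from the reactant as the data set optimised it on its own. The saddle point and the energies, at B3LYP-D3/TZVP, come from the RGD1 data set, which assigned the saddle point to this reaction with a trained classifier and reports no path followed from it at a DFT level; ours, on the data set's geometries, are the bond orders and charges, at B3LYP-D3(BJ)/def2-SVP. The data set lists this step in the opposite direction: the side told here as the reactant is the one that it lists as the product, and the barrier told here is counted from the data set's own energies of the saddle point and of that side.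

Which bonds change? In the reactant `C/[CH:5]=[C:3](/N)[O:7][C:1](N)=O` the carbamoyl carbon C1 hangs on the oxygen O7, and O7 sits on C3, which is drawn with a double bond to C5. In the product `C[CH:5]([C:3](N)=[O:7])[C:1](N)=O` C1 is bonded to C5, and C3 carries O7 as a carbonyl oxygen. Between the two pictures C1-O7 breaks and C5-C1 forms. C5-C3 drops to a single bond, and C3-O7 rises to a double bond.

What kind of transition state is this? The atoms C1, O7, C3 and C5 make a ring of four atoms, with C1 held between the oxygen and the carbon.

How high would one put the barrier from the structures alone? The forecaster reasoned that the amino group on C3 pushes electron density onto C5, so that C5 should be a good nucleophile toward C1. It thought that the carbonyl oxygen on C1 could take up charge as the new bond develops. Against this, the forecaster argued that the amino group on C1 should make that carbon a poor electrophile. It also expected the small ring to force acute angles, with only partial bonding on both sides of C1. The forecaster concluded that the barrier should be demanding without being prohibitive.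

For this case the calculation gives a barrier in electronic energy at B3LYP-D3/TZVP in the gas phase (above the reactant as the data set optimised it on its own) that comes to 44.8 kcal/mol. On the barrier: the blind forecast of 33.0 kcal/mol for the barrier in electronic energy at B3LYP-D3/TZVP in the gas phase (above the reactant as the data set optimised it on its own) lies 11.8 kcal/mol under the calculated value.

How do the two sides compare in energy? The forecaster expected the product to be strongly favoured. It reasoned that two carbonyl groups and a new carbon-carbon single bond should outweigh a carbon-carbon double bond and a carbon-oxygen single bond. The calculation gives a reaction energy of -24.7 kcal/mol in electronic energy at B3LYP-D3/TZVP in the gas phase (between the molecules of the two sides, each as the data set optimised it on its own). For the way back it gives a 69.5 kcal/mol reverse barrier in electronic energy at B3LYP-D3/TZVP in the gas phase (above the product as the data set optimised it on its own).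

Where does the transition state stand, and what are the two distances? From the favoured product the forecaster inferred that the saddle point should lie toward the reactant side. It therefore expected the breaking bond to be only moderately stretched and the forming bond to be still long.

The geometry of the saddle point has C1-O7 at 1.69 Å and C5-C1 at 2.17 Å at the transition state. On the breaking bond: the forecast of 1.95 Å for C1-O7 is 0.26 Å longer than the calculated value. On the forming bond: the forecast of 2.15 Å for C5-C1 is 0.02 Å shorter than the calculated value and counts as a hit.

How far has the bonding changed? A word on the quantities: the bond orders are of Wiberg's kind, in the IAO basis and the charges are IAO charges, at B3LYP-D3(BJ)/def2-SVP on the data set's geometries. The saddle point shows C1-O7 with a bond order of 0.54 at the transition state and C5-C1 with a bond order of 0.32. As shares of the change: C1-O7 has made 45% of its change in bond order, and C5-C1 has made 34% of its change in bond order. The other two bonds of the ring appear as C5-C3 with a bond order of 1.28 and C3-O7 with a bond order of 1.23. The charges are 0.53 e on C1, -0.34 e on C5 and -0.44 e on O7.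

On the position as a whole: on average the two forming and breaking bonds stand at 39% of their change in bond order, and this is an early transition state.

Answer: a barrier of 44.8 kcal/mol in electronic energy at B3LYP-D3/TZVP in the gas phase (above the reactant as the data set optimised it on its own); an early transition state.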